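The methoxy member: `CO[C:4]1=[C:9](C)[CH2:6]S[CH2:7]1>>CO[c:4]1[c:9](C)[cH:6]s[cH:7]1.[H][H]`. The methoxycarbonyloxy member: `COC(=O)O[C:4]1=[C:9](C)[CH2:6]S[CH2:7]1>>COC(=O)O[c:4]1[c:9](C)[cH:6]s[cH:7]1.[H][H]`. Read from left to right, both reactions drawn here are of one class: each is a loss of dihydrogen from a five-membered ring (a 1,4-elimination across the ring).

The ring is the same in the methoxy member and the methoxycarbonyloxy member: five atoms, sulfur and four carbons. Sulfur is bonded to the two methylene carbons C6 and C7, C6 is joined to C9, C7 is joined to C4, and a double bond links C4 and C9. A methyl group stands on C9 in both reactants. The same bonds react in both members: the new bond H6-H7 forms, while H6-C6 and C7-H7 break. Each methylene carbon keeps one hydrogen. In the ring of the drawn product, C6-C9 and C4-C7 each rise to a double bond, and C9-C4 drops to a single bond. The one group that is changed stands on C4. In the methoxy member, the oxygen on C4 carries a methyl group; in the methoxycarbonyloxy member, that oxygen carries a carbonyl carbon that bears a methoxy group. C4 holds no reacting hydrogen, and it is bonded directly to C7, which loses H7. C6, which loses H6, lies two bonds from C4, through C9. Each reaction gives dihydrogen and a thiophene with the methyl group on C9 and the changed group on C4.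

Either member's barrier starts from the reactant at its lowest located minimum; which barrier is the lower is said only for gaps over 1.0 kcal/mol; the barriers are given in electronic energy, all of them at B3LYP-D3(BJ)/def2-SVP; the geometries come from the gas phase for both media. The methoxy member comes to a barrier of 60.3 kcal/mol in the gas phase, the methoxycarbonyloxy member to one of 61.9 kcal/mol; between the two lies a gap of 1.6 kcal/mol, the methoxy member being the lower. The methoxy member's barrier stands at 60.3 kcal/mol and the methoxycarbonyloxy member's at 62.4 kcal/mol in a conductor-like polarizable continuum model of toluene, a gap of 2.1 kcal/mol with the methoxy member as the lower. Going from the gas phase to the conductor-like model of toluene, the barrier of the methoxy member moves by 0.0 kcal/mol, that of the methoxycarbonyloxy member by +0.5 kcal/mol; with its sign, as the methoxycarbonyloxy member's barrier less the methoxy member's, the gap reads +1.6 kcal/mol and then +2.1 kcal/mol: a move of 0.5 kcal/mol. For the 245 pairs counted in this class, which 213 reactions make up, the median size of a barrier's move is 0.3 kcal/mol, that of a gap's move 0.1 kcal/mol; 0.1 kcal/mol or less is the move of eight gaps in ten; among the 72 pairs with a called gap in the gas phase the order is the same in the conductor-like model of toluene for 64, the other way round for none and too close to call for 8; the count takes in this pair too. As for a further pair of this class, the gap in the gas phase stands for the gap in the conductor-like model of toluene, give or take 0.1 kcal/mol in eight cases of ten; a single barrier is another matter: its median move, 0.3 kcal/mol, is at least twice the gap's, 0.1 kcal/mol; these numbers are on the change of medium alone, not on how true the continuum model is. Here the gap moves by 0.5 kcal/mol, which is beyond the allowance of 0.1 kcal/mol; and the order stands: the lower barrier is the methoxy member's in the gas phase and in the conductor-like model of toluene.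

How often such an estimate holds was counted on some computed cases of the class; for further cases it may hold less often.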